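The first thought on seeing `[CH:1]#[N+:5][NH-:9].CC(C)(C)OC(=O)[C:3](C)=[CH2:8]>>CC(C)(C)OC(=O)[C@:3]1(C)[CH:1]=[N:5][NH:9][CH2:8]1` goes to the ester group on C3. The step drawn here, read from left to right, is a 1,3-dipolar cycloaddition of a nitrile imine to an alkene. Partner A is `[CH:1]#[N+:5][NH-:9]`, which bears C1, N5 and N9, and partner B is `[CH2:8]=[C:3](C)C(=O)OC(C)(C)C`, which bears C3 and C8.

How high should the barrier be? The forecaster reasoned that an electron-rich partner A should gain from the ester group. It expected that group to conjugate with C3 and lower the empty orbital of partner B. Two things should hold the barrier up all the same. The forecaster thought C3 would be a poor site for C1. It should carry a methyl group and the ester group and soon become a quaternary center. By polarization it should also be the less electrophilic end of the double bond. Partner A should lose some of its linear stabilization as it bends.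

Where should the two new bonds stand at the saddle point? The forecaster reasoned that the carbon end of partner A should lead slightly because C1 should carry the largest orbital lobe. It expected the cost of approach at C3 to stretch C1-C3 somewhat. It expected N9-C8, at the free methylene, to lag somewhat more.

How far along the path should the saddle point sit? The forecaster reasoned that both new bonds should stay remote from their final single-bond lengths. It expected an exothermic ring closure, and it concluded that the transition state would be early.

The calculation starts with the path itself. The path has a single stage.

Now the height of the climb. For the energies that come next, unless something else is named, barriers are counted from the separated molecules and given in electronic energy, in the gas phase, at ωB97M-V/def2-TZVP//B3LYP-D3(BJ)/def2-SVP. With the saddle point and the minima on both sides kept as optimised at B3LYP-D3(BJ)/def2-SVP, the barrier in electronic energy above the separated molecules in the gas phase comes to 2.6 kcal/mol at B3LYP-D3(BJ)/def2-SVP, 8.6 kcal/mol at B3LYP/6-31G(d), 5.3 kcal/mol at B3LYP-D3(BJ)/def2-TZVP, 3.6 kcal/mol at M06-2X/6-31G(d) and 5.9 kcal/mol at ωB97M-V/def2-TZVP. The blind forecast of 10.0 kcal/mol for the barrier in electronic energy above the separated molecules at ωB97M-V/def2-TZVP//B3LYP-D3(BJ)/def2-SVP in the gas phase lies 4.1 kcal/mol over the calculated value.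

The geometry of the saddle point comes next. There the reacting atoms form a ring of five atoms, and the arrangement is s-cis: the oxygen of the non-reacting carbonyl group on C3 lies on the same side of its bond to C3 as the double bond C3-C8. On the carbon side of partner A, the optimised structure has C1-C3 at 2.38 Å at the transition state. The forecast of 2.25 Å for C1-C3 is 0.13 Å shorter than the calculated value and counts as a hit. At the nitrogen terminus, the same structure shows N9-C8 at 2.27 Å. The forecast of 2.40 Å for N9-C8 is 0.13 Å longer than the calculated value and counts as a hit. The finished ring has C1-C3 at 1.53 Å at the product end of the path and N9-C8 at 1.47 Å.

The remaining question is where the saddle point lies along the path, and by bond order is meant the Wiberg bond order in the IAO basis, by charge the IAO charge, at B3LYP-D3(BJ)/def2-SVP. The new contacts carry C1-C3 with a bond order of 0.22 at the transition state and N9-C8 with a bond order of 0.29. Around them stand C1-N5 with a bond order of 2.16, C3-C8 with a bond order of 1.59 and N5-N9 with a bond order of 1.46. In terms of progress, C1-C3 has covered 22% of the way to its product bond order, and N9-C8 has covered 29% of the way to its product bond order. The forecast that C1-C3 would lead does not hold: N9-C8 is slightly ahead. On average the two forming bonds stand at 26% of their change in bond order. The blind forecast that the transition state would be early holds: the saddle point is early.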